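The cyano member is drawn as `C[C:3]#[N+:10][C-:7](C#N)[CH:9]=[C:8](C)[CH3:4]>>C/[CH:3]=[N:10]/[C:7](C#N)=[CH:9]\[C:8](C)=[CH2:4]`, and the 2-furyl member as `C[C:3]#[N+:10][C-:7](c1ccco1)[CH:9]=[C:8](C)[CH3:4]>>C/[CH:3]=[N:10]/[C:7](c1ccco1)=[CH:9]\[C:8](C)=[CH2:4]`. The pair shown is made of two reactions of a single class: each time, from left to right as drawn, a [1,6] shift of hydrogen from a methyl group, cis to the dipole on the far carbon of the vinyl group, to the nitrile carbon of a C-vinyl nitrile ylide, giving a 2-azatriene.

The same named atoms carry the same bond changes in both reactions. On each left-hand side stands a molecule with formal charges: N10 is positive and triply bonded to C3, and C7 is negative and bonded to N10 and to the vinyl carbon C9. C9 is doubly bonded to C8, and C8 bears the methyl carbon C4, which holds H4. Each right-hand side is an uncharged molecule in which C3 holds the former H4 and is doubly bonded to N10. This side has the new bond H4-C3, and H4-C4 is lost. C4-C8 rises to a double bond, C9-C7 rises to a double bond, and C8-C9 drops to a single bond. The one group that is changed stands on C7: a cyano group in the cyano member, a 2-furyl group in the 2-furyl member. On both sides of each reaction this group sits directly on C7, an atom of the C9-C7 bond, and next to N10 and C9. Its link to C3 runs through N10, and its link to C4 through C9 and C8.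

For both members the reaction energy is taken between the reactant and the product, each at its lowest located minimum, right-hand side less left-hand side; the same structures, those optimised at B3LYP-D3(BJ)/def2-SVP, are used at both levels; gas phase and electronic energy are common to the four reaction energies; reaction energies are ranked with their signs, the more negative being the lower, and not ranked at 1.0 kcal/mol or less apart. At B3LYP-D3(BJ)/def2-SVP the cyano member shows a reaction energy of -22.9 kcal/mol, the 2-furyl member one of -20.5 kcal/mol: a difference of 2.4 kcal/mol, and the cyano member lies lower. Taken at B3LYP-D3(BJ)/def2-TZVP, the reaction energy is -24.3 kcal/mol in the cyano member's case and -21.5 kcal/mol in the 2-furyl member's; the cyano member's reaction energy is the lower of the two, by 2.8 kcal/mol. On paper, the 2-furyl member's reaction forwards and the cyano member's backwards add up to an exchange, whose energy is the 2-furyl member's reaction energy less the cyano member's. From B3LYP-D3(BJ)/def2-SVP to B3LYP-D3(BJ)/def2-TZVP, -1.4 kcal/mol is the shift of the cyano member's reaction energy and -1.0 kcal/mol that of the 2-furyl member's: the difference goes from +2.4 kcal/mol to +2.8 kcal/mol, a change of 0.4 kcal/mol. From 113 reactions of this class 123 pairs were formed and counted: a pair's difference changes by a median of 0.4 kcal/mol, against 0.7 kcal/mol for a reaction energy alone, both as sizes; in eight pairs out of ten the change is 0.7 kcal/mol or less; a lower member can be named at B3LYP-D3(BJ)/def2-SVP in 88 pairs: at B3LYP-D3(BJ)/def2-TZVP the same member is lower in 77, the other in none, and the call is too close in 11; this pair is one of the pairs counted for the class. Looking ahead to the next pair of this class, no correction is applied: the difference at B3LYP-D3(BJ)/def2-SVP is taken over at B3LYP-D3(BJ)/def2-TZVP, and eight times out of ten that misses by 0.7 kcal/mol or less; the lower member stays the lower in 77 of 88 pairs that can be ranked; single reaction energies are shifted more, but less than twice as much: 0.7 kcal/mol against 0.4 kcal/mol in the median; agreement between the two settings is counted; the accuracy of either level is a separate matter. This pair's own difference changes by 0.4 kcal/mol between the two settings, within the rule's 0.7 kcal/mol; the ranking is the same both times: the cyano member lies lower at B3LYP-D3(BJ)/def2-SVP and at B3LYP-D3(BJ)/def2-TZVP.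

How often such an estimate holds was counted on some computed cases of the class; for further cases it may hold less often.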